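`O=c1o[cH:9][cH:1][cH:7][c:2]1Cl.c1ccc([C:8]#[CH:6])nc1`

C2-C8 and C9-C6 are the two bonds that have to be made, and no link between two atoms has to be broken, in this reaction: `O=c1o[cH:9][cH:1][cH:7][c:2]1Cl.c1ccc([C:8]#[CH:6])nc1>>O=C1O[C@H:9]2[CH:1]=[CH:7][C@:2]1(Cl)[C:8](c1ccccn1)=[CH:6]2`. The step drawn here, read from left to right, is a Diels-Alder reaction of a 2-pyrone with an alkyne.

The pyrone partner, `O=c1o[cH:9][cH:1][cH:7][c:2]1Cl`, is a six-membered ring that holds one oxygen and, next to that oxygen, a carbonyl carbon. From the ring oxygen onward, the remaining ring atoms are C9, C1, C7 and C2 in that order, and C2 is bonded to the carbonyl carbon. C9, C1 and C7 each carry one hydrogen, while C2 carries the chlorine. The alkyne partner, `[CH:6]#[C:8]c1ccccn1`, is a pyridine with the triple bond on the ring carbon next to the nitrogen. C8 is the alkyne carbon bonded to the pyridine ring, and C6 is the terminal alkyne carbon with its one hydrogen.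

C2-C8 therefore joins the carbon bearing chlorine to the carbon bearing the pyridine ring. C9-C6 joins the carbon bonded to the ring oxygen to the terminal alkyne carbon. The product, `O=C1O[C@H:9]2[CH:1]=[CH:7][C@:2]1(Cl)[C:8](c1ccccn1)=[CH:6]2`, is a single bridged molecule with C2 and C9 as its bridgeheads. Three bridges link them: C7 and C1, C8 and C6, and the carbonyl carbon with the ring oxygen. C1-C9 drops to a single bond, and C2-C7 drops to a single bond. C7-C1 rises to a double bond. C8-C6, a triple bond in the alkyne, is drawn as a double bond in the product.

Each reaction energy is taken between the separate, relaxed molecules of the two sides; all energies are electronic energies in the gas phase; the two levels differ in how the energy is computed, not in the structures: the geometries are those of B3LYP-D3(BJ)/def2-SVP. For this step the calculation gives a reaction energy of -26.0 kcal/mol at B3LYP/def2-SVP and of -36.2 kcal/mol at B3LYP-D3(BJ)/def2-SVP: a shift of -10.2 kcal/mol. Within the class, over 389 counted steps, the median shift is -9.0 kcal/mol, with eight of ten between -10.6 kcal/mol and -7.8 kcal/mol; among those counted, this step lies inside that span. With a further step of this class in hand, the reaction energy at B3LYP-D3(BJ)/def2-SVP is estimated as the one at B3LYP/def2-SVP less 9.0 kcal/mol, allowing 1.6 kcal/mol, that span's farthest reach from its median; that margin is on the change of level alone. This step by the rule: -26.0 kcal/mol less 9.0 kcal/mol comes to -35.0 kcal/mol, where B3LYP-D3(BJ)/def2-SVP gives -36.2 kcal/mol, 1.2 kcal/mol away, inside the margin.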